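Let us begin with what stands on the board: `C[N+:2](C)([C@@H:8](c1ccccc1Cl)[CH:6]=[CH2:5])[O-:4]`. Nitrogen N2 carries two methyl groups and the oxygen O4, with a formal positive charge on N2 and a formal negative charge on O4. Its fourth bond runs to C8. C8 bears one hydrogen, a vinyl group and a chlorophenyl ring, with the chlorine on the ring carbon next to the point of attachment. In the vinyl group C6 is joined to C8, and C5 is the methylene end. So a chain of atoms runs from O4 through N2, C8 and C6 to C5.

Which bonds must change? Reading across the reaction, C5-O4 forms and C8-N2 breaks. C6-C8 rises to a double bond and C5-C6 drops to a single bond. O4 stays on N2, and the two formal charges are gone from the drawn product.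

Here is the fork. Both paths start from the same reactant and make and break the same bonds. They differ in the geometry of the new double bond. One gives the Z-alkene, `CN(C)OC/C=C\c1ccccc1Cl`, and the other gives the E-alkene, `CN(C)OC/C=C/c1ccccc1Cl`. As whole reactions, we write `C[N+:2](C)([C@@H:8](c1ccccc1Cl)[CH:6]=[CH2:5])[O-:4]>>C[N:2](C)[O:4][CH2:5]/[CH:6]=[CH:8]\c1ccccc1Cl` for the Z-alkene path and `C[N+:2](C)([C@@H:8](c1ccccc1Cl)[CH:6]=[CH2:5])[O-:4]>>C[N:2](C)[O:4][CH2:5]/[CH:6]=[CH:8]/c1ccccc1Cl` for the E-alkene path.

What would one expect from the structures alone? The forecaster pictured the chlorophenyl ring on C8 in one of two places at the transition state. It reasoned that the ring would point outward on the way to the E-alkene and inward on the way to the Z-alkene. The forecaster argued that the chlorine would twist the ring and that the inward ring would then press on the methyl groups of N2 and the lone pairs of O4. It thought that the outward ring would stay roughly conjugated with the growing double bond. The forecaster expected that the E-alkene path would have the lower barrier. It also judged how wide the gap between the two barriers would be.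

Our energies follow one convention: barriers are counted from the reactant at its lowest located minimum; unless something else is named they are given in electronic energy, in the gas phase, at ωB97M-V/def2-TZVP//B3LYP-D3(BJ)/def2-SVP. The blind forecast that the E-alkene path would have the lower barrier holds: the barrier in electronic energy above the reactant at its lowest located minimum at ωB97M-V/def2-TZVP//B3LYP-D3(BJ)/def2-SVP in the gas phase on the E-alkene path, 15.9 kcal/mol, is lower than that on the Z-alkene path, 20.1 kcal/mol. On the size of the gap, the blind forecast of 3.0 kcal/mol for the gap by which the E-alkene path would lie below the other, both barriers taken in electronic energy above the reactant at its lowest located minimum at ωB97M-V/def2-TZVP//B3LYP-D3(BJ)/def2-SVP in the gas phase, came out 1.2 kcal/mol too small, which counts as a hit.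

For the pair on our board, the barrier in electronic energy above the reactant at its lowest located minimum at ωB97M-V/def2-TZVP//B3LYP-D3(BJ)/def2-SVP in the gas phase of the Z-alkene path lies 4.2 kcal/mol above that of the E-alkene path. Of the two, the E-alkene path is favoured over the Z-alkene path, of the paths computed.

Now we walk each path to its saddle point and ask how far the changing bonds have come. We fix our terms for that: by bond order is meant the Wiberg bond order in the IAO basis, by charge the IAO charge, at B3LYP-D3(BJ)/def2-SVP. The transition state is early in both paths. Taking the paths one at a time, C8-N2 is further along than C5-O4 at the E-alkene transition state. Then we turn to the other path, and at the Z-alkene transition state, C8-N2 is further along than C5-O4. Setting the two saddle points side by side, the two paths are about the same in the mean share of their change in bond order that the two forming and breaking bonds have made, the charge on C5, the charge on C8, the charge on N2, the charge on O4 and the synchronicity, all at the transition state.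

One more comparison goes on the board, the barriers once again: the barrier in electronic energy above the reactant at its lowest located minimum at B3LYP-D3(BJ)/def2-SVP in the gas phase on the Z-alkene path, 10.2 kcal/mol, is higher than that on the E-alkene path, 7.0 kcal/mol.

The products close our board: the reaction energy in electronic energy between the separate, relaxed molecules of the two sides at ωB97M-V/def2-TZVP//B3LYP-D3(BJ)/def2-SVP in the gas phase on the E-alkene path, -13.3 kcal/mol, and that on the Z-alkene path, -12.9 kcal/mol, are about the same.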